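Read off the drawn structures, the two partners are `CC[C:6]#[N+:7][O-:8]` and `CN(C)/[CH:9]=[CH:4]/C=O`. In the first, C6 carries an ethyl group and is joined through N7, which bears a formal positive charge, to O8, which bears a formal negative charge. In the second, C9 carries a dimethylamino group and C4 carries a formyl group. The product `CC[C:6]1=[N:7][O:8][C@H:9](N(C)C)[C@H:4]1C=O` contains a ring of five atoms as drawn. In it the C6-C4 bond forms and the O8-C9 bond forms. The C4-C9 bond drops to a single bond, and the C6-N7 triple bond drops to a double bond.

A forecaster who saw only the structures reasoned that the amino group would push electron density toward the carbon next to the formyl group. It reasoned that this would let the carbon end of the three-atom unit engage the alkene readily. The forecaster thought that the formyl group would draw away some of that reactivity, but that an alkene already polarised in this manner should be cheap to distort. The barrier was therefore expected to lie somewhat under that of an alkene without such groups. For the reaction energy, the forecaster argued that two new single bonds should outweigh the lost conjugation of the alkene, and that neighbouring ring substituents would temper the release a little.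

A height requires a convention, and what follows is electronic energy at ωB97M-V/def2-TZVP on geometries from B3LYP-D3(BJ)/def2-SVP in the gas phase wherever nothing else is named, with each barrier counted from the separated molecules. For this saddle point, whose reacting atoms form a ring of five atoms, the calculation finds a barrier in electronic energy above the separated molecules at ωB97M-V/def2-TZVP//B3LYP-D3(BJ)/def2-SVP in the gas phase that comes to 8.0 kcal/mol. On the height of the saddle point, the blind forecast of 10.5 kcal/mol for the barrier in electronic energy above the separated molecules at ωB97M-V/def2-TZVP//B3LYP-D3(BJ)/def2-SVP in the gas phase was 2.5 kcal/mol too high. The product side is characterised by a reaction energy in electronic energy between the separate, relaxed molecules of the two sides at ωB97M-V/def2-TZVP//B3LYP-D3(BJ)/def2-SVP in the gas phase that comes to -39.9 kcal/mol. The blind forecast of -38.0 kcal/mol for the reaction energy in electronic energy between the separate, relaxed molecules of the two sides at ωB97M-V/def2-TZVP//B3LYP-D3(BJ)/def2-SVP in the gas phase was 1.9 kcal/mol too high, which counts as a hit.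

That same saddle point can be quoted with other values once the method applied to the fixed geometries is exchanged: the barrier in electronic energy above the separated molecules in the gas phase, always with the saddle point and the minima on both sides as optimised at B3LYP-D3(BJ)/def2-SVP, comes to 4.8 kcal/mol at B3LYP-D3(BJ)/def2-SVP, 3.0 kcal/mol at B3LYP-D3(BJ)/6-31G(d), 8.3 kcal/mol at ωB97X-D/6-311+G(d,p) and 8.0 kcal/mol at ωB97M-V/def2-TZVP. Referred to the method of the geometry itself, in electronic energy in the gas phase, the change from B3LYP-D3(BJ)/def2-SVP to B3LYP-D3(BJ)/6-31G(d)//B3LYP-D3(BJ)/def2-SVP lowers the barrier, counted from the separated molecules, by 1.8 kcal/mol. With the other functional, in electronic energy in the gas phase, the change from B3LYP-D3(BJ)/def2-SVP to ωB97X-D/6-311+G(d,p)//B3LYP-D3(BJ)/def2-SVP raises the barrier, counted from the separated molecules, by 3.4 kcal/mol.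

The surrounding medium remains. For toluene, going from the gas phase to a conductor-like polarizable continuum model of toluene at B3LYP-D3(BJ)/def2-SVP, in electronic energy, raises the barrier, counted from the separated molecules, by 1.6 kcal/mol, whereas going from the gas phase to the SMD (solvation model based on density) continuum model of toluene at B3LYP-D3(BJ)/def2-SVP, in electronic energy, raises the barrier, counted from the separated molecules, by 3.1 kcal/mol. For acetonitrile, going from the gas phase to a conductor-like polarizable continuum model of acetonitrile at B3LYP-D3(BJ)/def2-SVP, in electronic energy, raises the barrier, counted from the separated molecules, by 3.2 kcal/mol. Finally, going from the gas phase to the SMD (solvation model based on density) continuum model of acetonitrile at B3LYP-D3(BJ)/def2-SVP, in electronic energy, raises the barrier, counted from the separated molecules, by 3.5 kcal/mol.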